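`CCC[C:6]([CH2:8][O:1][CH:3]=[CH2:2])=[CH2:9]`

Two bonds carry this step: C2-C9 forms and O1-C8 breaks. The starting material is `CCC[C:6]([CH2:8][O:1][CH:3]=[CH2:2])=[CH2:9]`, an ether in which O1 links the vinyl carbon C3 to the methylene C8, and C8 hangs on C6, the carbon that also holds the propyl chain and the terminal methylene C9. Follow the chain C2, C3, O1, C8, C6, C9 and the two ends, C2 and C9, are the atoms that have to meet. As they join, the rest of the chain is redrawn. C3-O1 rises to a double bond, giving the aldehyde. C8-C6 rises to a double bond, so the alkene moves to the other side of C6. C2-C3 drops to a single bond, and C6-C9 drops to a single bond. The product is `CCC[C:6](=[CH2:8])[CH2:9][CH2:2][CH:3]=[O:1]`, with the propyl group still on C6.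

At the saddle point the reacting atoms form a ring of six atoms, and the optimised structure has it as a boat. That structure, and the minima on both sides of it, were optimised at B3LYP-D3(BJ)/def2-SVP; every other level below is a single point on those geometries.

What does a chemist planning this rearrangement want to know? How high is the barrier, how much energy does the step give back, and how far does the answer depend on the level chosen? A word on conventions is needed here: what follows is electronic energy at B3LYP-D3(BJ)/def2-SVP in the gas phase wherever nothing else is named, with each barrier counted from the reactant at its lowest located minimum.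

For the geometry's own level the result is a barrier in electronic energy above the reactant at its lowest located minimum at B3LYP-D3(BJ)/def2-SVP in the gas phase that comes to 32.6 kcal/mol. Alongside it stands a reaction energy in electronic energy between the separate, relaxed molecules of the two sides at B3LYP-D3(BJ)/def2-SVP in the gas phase that comes to -15.7 kcal/mol.

Next come the two levels that share a basis set. One of them yields a barrier in electronic energy above the reactant at its lowest located minimum at B3LYP/6-31G(d)//B3LYP-D3(BJ)/def2-SVP in the gas phase that comes to 32.8 kcal/mol. As for the shift, set against B3LYP-D3(BJ)/def2-SVP, B3LYP/6-31G(d)//B3LYP-D3(BJ)/def2-SVP moves the barrier, counted from the reactant at its lowest located minimum, by 0.2 kcal/mol, which counts as about the same, both in electronic energy in the gas phase. Its partner yields a barrier in electronic energy above the reactant at its lowest located minimum at B3LYP-D3(BJ)/6-31G(d)//B3LYP-D3(BJ)/def2-SVP in the gas phase that comes to 31.2 kcal/mol. Here set against B3LYP-D3(BJ)/def2-SVP, B3LYP-D3(BJ)/6-31G(d)//B3LYP-D3(BJ)/def2-SVP lowers the barrier, counted from the reactant at its lowest located minimum, by 1.3 kcal/mol, both in electronic energy in the gas phase.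

The remaining pair of levels comes now. The calculation finds a barrier in electronic energy above the reactant at its lowest located minimum at ωB97X-D/6-311+G(d,p)//B3LYP-D3(BJ)/def2-SVP in the gas phase that comes to 37.1 kcal/mol. For this one, set against B3LYP-D3(BJ)/def2-SVP, ωB97X-D/6-311+G(d,p)//B3LYP-D3(BJ)/def2-SVP raises the barrier, counted from the reactant at its lowest located minimum, by 4.6 kcal/mol, both in electronic energy in the gas phase. The reaction energy of the same single points is a reaction energy in electronic energy between the separate, relaxed molecules of the two sides at ωB97X-D/6-311+G(d,p)//B3LYP-D3(BJ)/def2-SVP in the gas phase that comes to -18.2 kcal/mol. Then there is a barrier in electronic energy above the reactant at its lowest located minimum at ωB97X-D/def2-TZVP//B3LYP-D3(BJ)/def2-SVP in the gas phase that comes to 37.8 kcal/mol. In this case, set against B3LYP-D3(BJ)/def2-SVP, ωB97X-D/def2-TZVP//B3LYP-D3(BJ)/def2-SVP raises the barrier, counted from the reactant at its lowest located minimum, by 5.3 kcal/mol, both in electronic energy in the gas phase.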